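For `C/C(N)=[N:6]/[O:8][CH2:9]O>>C/C(N)=[N+:6](/[O-:8])[CH2:9]O`, how far is the barrier corrected between two kinds of energy, and what margin do I keep on a further step of the same class?

The bond to make is C9-N6 and the bond to break is C9-O8. This step is classed by the bonds that change in it: a carbon-nitrogen bond forms and a carbon-oxygen bond breaks; the other members are steps that start from one molecule, taken from two public data sets and computed anew, that share this pattern. In the steps of one class the same bonds change and the same ones share an atom; the members have at most 10 non-hydrogen atoms.

The reactant is one open-chain molecule with no formal charges. A central carbon carries a methyl group and an amino group, and a double bond joins it to N6. N6 has a single bond to O8, which has a single bond to C9. That puts O8 between the other two reacting atoms, bonded to both, with no further group of its own. C9 is a methylene carbon that also carries a hydroxyl group. N6 and C9 share no bond in the reactant; they are linked only through O8.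

The product has the new C9-N6 bond, which gives N6 three neighbours: the central carbon by its double bond, O8 and C9. N6 now bears a formal positive charge. C9 has N6 in the place of O8, and O8, bonded to N6 alone, bears a formal negative charge.

The two barriers told here count from the minimum at the reactant end of the path; in this class one molecule passes through the saddle point; all at B3LYP-D3(BJ)/def2-SVP, geometries and harmonic frequencies too, as an ideal gas at 298.15 K and 1 atm. From electronic to Gibbs free energy a barrier adds three changes: zero-point energy, thermal enthalpy, and entropy times minus the temperature. This step's barrier goes from 68.0 kcal/mol in electronic energy to 66.4 kcal/mol in free energy: by -1.6 kcal/mol. 111 steps counted for the class: a median correction of -1.6 kcal/mol, four in five between -2.4 kcal/mol and -0.5 kcal/mol; this step's correction lies inside that range. The rule to carry over: electronic barrier less 1.6 kcal/mol gives the barrier in free energy, within 1.1 kcal/mol for at least four in five counted steps. Applied here the rule yields 66.4 kcal/mol, the calculation 66.4 kcal/mol; that leaves 0.0 kcal/mol, which is inside the margin.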